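`Cl[C:4]#[N+:1][N-:5]c1ccccc1.Fc1cc(F)cc([C:6]#[N:2])c1`

The bonds of this step change in a ring of five atoms, C4, N1, N5, C6 and N2, and the reaction as drawn is `Cl[C:4]#[N+:1][N-:5]c1ccccc1.Fc1cc(F)cc([C:6]#[N:2])c1>>Fc1cc(F)cc(-[c:6]2[n:5](-c3ccccc3)[n:1][c:4](Cl)[n:2]2)c1`.

As drawn, from left to right, this step is a 1,3-dipolar cycloaddition of a nitrile imine to a cyano group.

Partner A is `Cl[C:4]#[N+:1][N-:5]c1ccccc1`, which bears N1, C4 and N5, and partner B is `[N:2]#[C:6]c1cc(F)cc(F)c1`, which bears N2 and C6. In partner A, C4 carries the chlorine atom and a triple bond to N1, N1 carries the positive formal charge, and N5 carries the negative formal charge and the unsubstituted phenyl ring. In partner B, C6 is triple-bonded to N2 and carries a phenyl ring with two fluorine atoms. Each of these groups stays on its atom in the product.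

Which bonds have to form? The drawing joins the ends of the two partners: two bonds form, C4-N2 and N5-C6, and no bond breaks. How long are these two contacts at the saddle point? The optimised structure has 2.10 Å for C4-N2 and 2.40 Å for N5-C6 at the transition state. In the finished ring the same pairs of atoms stand at a C4-N2 distance of 1.35 Å at the product end of the path and an N5-C6 distance of 1.37 Å.

How far has each new bond come? The charges are IAO charges and the bond orders are of Wiberg's kind, in the IAO basis, at B3LYP-D3(BJ)/def2-SVP. The saddle point carries a bond order of 0.28 for C4-N2 at the transition state and a bond order of 0.16 for N5-C6. C4-N2 stands at 21% of its change in bond order, and N5-C6 stands at 13% of its change in bond order.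

What of the bonds that the partners bring along? Here the same structure carries a bond order of 1.35 for N1-N5, a bond order of 2.01 for C4-N1 and a bond order of 2.60 for N2-C6.

Where between reactant and product does the saddle point lie? The saddle point is early.

Do the bonds change in one stage or in several? Along the path the bonds change in one stage.

Which partner gives electrons? The frontier orbitals offer two pairings, and the gap from the HOMO of partner A to the LUMO of partner B at B3LYP-D3(BJ)/def2-SVP, 4.0 eV, is smaller than the gap from the HOMO of partner B to the LUMO of partner A at B3LYP-D3(BJ)/def2-SVP, 5.3 eV. The charges at the saddle point speak to the same question: partner A has given up 0.03 e of charge at the transition state, and partner B has taken up 0.03 e of charge at the transition state.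

What does it cost to bend each partner into shape? Energies enter the account here, and unless something else is named, an energy here is an electronic energy at PBE0-D3(BJ)/def2-TZVP on geometries from B3LYP-D3(BJ)/def2-SVP in the gas phase and a barrier is counted from the complex of the two partners. For the two partners, the electronic distortion energy of partner B at B3LYP-D3(BJ)/def2-SVP in the gas phase, 2.3 kcal/mol, is smaller than that of partner A, 11.6 kcal/mol. Set against that cost stands an electronic interaction energy of -12.9 kcal/mol between the two distorted partners at the transition state at B3LYP-D3(BJ)/def2-SVP in the gas phase.

How high is the barrier? The calculation gives a barrier that comes to 10.5 kcal/mol above the complex of the two partners, in electronic energy at PBE0-D3(BJ)/def2-TZVP//B3LYP-D3(BJ)/def2-SVP in the gas phase.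

Where does the step end? The path closes with a -81.9 kcal/mol reaction energy between the minima at the two ends of the path, in electronic energy at PBE0-D3(BJ)/def2-TZVP//B3LYP-D3(BJ)/def2-SVP in the gas phase.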